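In `C/[CH:4]=[CH:2]/[CH2:7][Se@:6](C)=[O:9]>>C[C@@H:4]([CH:2]=[CH2:7])[O:9][Se:6]C`, the bond to be made is C4-O9 and the bond to be broken is C7-Se6. As drawn, from left to right, this step is a [2,3]-sigmatropic rearrangement of an allylic sulfoxide or selenoxide (the Mislow-Evans type). The reactant is a selenoxide: Se6 carries a methyl group, the doubly bonded oxygen O9 and the methylene carbon C7, and it is drawn as a stereocentre. C7 is joined to C2, and C2 is doubly bonded to C4, which bears a methyl group and a hydrogen; that methyl group and C7 stand trans across the double bond. In the product, O9 links Se6 to C4, and C4 is a stereocentre carrying the methyl group, a hydrogen and a vinyl group made of C2 and C7. C2-C7 rises to a double bond, while C4-C2 and Se6-O9 each drop to a single bond. Se6 ends with two bonds, to O9 and to its methyl group. The barriers told here are electronic energies, all at B3LYP-D3(BJ)/def2-SVP; barriers are heights above the reactant at its lowest located minimum; the geometries are those optimised in the gas phase, and a solvent model enters by single-point energies on them. The barrier of this step is 8.6 kcal/mol in the gas phase, 10.2 kcal/mol in a conductor-like polarizable continuum model of toluene; the shift with the change of medium is +1.6 kcal/mol. In the class as counted, 157 steps, the same change of medium shifts the barrier by +1.5 kcal/mol in the median, and by +1.0 kcal/mol to +1.8 kcal/mol in eight of ten; this step belongs to those counted and lies within that span. When a further step of the class is taken up, add 1.5 kcal/mol to the value in the gas phase, and the result estimates that step's barrier in the conductor-like model of toluene, in most cases within 0.5 kcal/mol (so far does the span reach from its median); no error of a continuum model is in that margin, only the spread of the shift. Taking this step as the case, 8.6 kcal/mol plus 1.5 kcal/mol is 10.1 kcal/mol, while the conductor-like model of toluene gives 10.2 kcal/mol, so that 0.1 kcal/mol lies between the two, inside the margin; had nothing been added, 1.6 kcal/mol would lie between the two.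

How often such an estimate holds was counted on some computed cases of the class; for further cases it may hold less often.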